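The forecaster began from the structures alone: `Cl[C:6]1=[CH:7]CC[CH:4]=[CH:5]1.O=C(C(F)(F)F)[CH:1]=[CH2:2]>>O=C(C(F)(F)F)[C@H:1]1[C@H:4]2CC[C@H:7]([C:6](Cl)=[CH:5]2)[CH2:2]1`. It reasoned that the trifluoromethyl ketone should pull electron density out of the alkene and make the terminal carbon C2 the more electrophilic site. The step drawn here, read from left to right, is a Diels-Alder reaction. Partner A is `Cl[C:6]1=[CH:7]CC[CH:4]=[CH:5]1`, which bears C4, C5, C6 and C7, and partner B is `[CH2:2]=[CH:1]C(=O)C(F)(F)F`, which bears C1 and C2.

What can be read from the drawing with certainty? The product has two new bonds, C7-C2 and C4-C1. C7-C6, C5-C4 and C2-C1 each drop to a single bond, and C6-C5 rises to a double bond. The drawing says nothing about how those changes share out along the path, so the rest of the forecast was inference. The forecaster reasoned that the chlorine on C6 should make its neighbour C7 the more nucleophilic end. It reasoned that one end of the alkene should be much more activated than the other, so the two bonds should form unevenly. It expected C7-C2 to be well advanced at the transition state. It expected C4-C1, at the carbon bearing the acyl group, to lag, since developing charge should be best stabilised while this bond is still long. The forecaster argued that the activated alkene and the locked diene should keep the barrier down, and that the lost translational and rotational freedom should count against it. The forecaster concluded that long bonds and charge transfer carried by one forming bond should mean an early transition state.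

Each of those claims needs its own number, and the geometry comes first. The optimised structure has C7-C2 at 2.03 Å at the transition state. The forecast of 2.10 Å for C7-C2 turned out 0.07 Å too long, which counts as a hit. What of the other pair of atoms? The same structure has C4-C1 at 2.76 Å. The forecast of 2.45 Å for C4-C1 turned out 0.31 Å too short. Where do these bonds end up? The path closes with C7-C2 at 1.55 Å at the product end of the path and C4-C1 at 1.57 Å.

Distances leave open how much bonding is present, and a second measure is needed. Bond orders are Wiberg bond orders in the IAO basis and charges are IAO charges, at B3LYP-D3(BJ)/def2-SVP. The saddle point shows C7-C2 with a bond order of 0.47 at the transition state and C4-C1 with a bond order of 0.16. Inside partner A the calculation has C6-C5 with a bond order of 1.30, C7-C6 with a bond order of 1.37 and C5-C4 with a bond order of 1.58. Partner B shows C2-C1 with a bond order of 1.41. How do these stand against the whole journey of each new bond? C7-C2 stands at 48% of its change in bond order, and C4-C1 stands at 16% of its change in bond order. On average the two forming bonds stand at 32% of their change in bond order. The blind forecast that the transition state would be early holds: this is an early transition state. Does anything stand between the start and the product? The path runs in one stage.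

Which way does charge go? The gap from the HOMO of partner A to the LUMO of partner B at B3LYP-D3(BJ)/def2-SVP, 3.4 eV, is smaller than the gap from the HOMO of partner B to the LUMO of partner A at B3LYP-D3(BJ)/def2-SVP, 6.8 eV. Partner A has given up 0.23 e of charge at the transition state, and partner B has taken up 0.23 e of charge at the transition state.

That leaves the cost, and an energy needs its terms named. Unless something else is named, barriers are counted from the separated molecules and given in free energy (low modes after Grimme, 1 atm), in the gas phase, at ωB97M-V/def2-TZVP//B3LYP-D3(BJ)/def2-SVP. What does it take to bring the partners into this shape, and what is paid back? The 16.8 kcal/mol of electronic energy to distort partner A, the 10.6 kcal/mol of electronic energy to distort partner B and the electronic interaction energy of -23.9 kcal/mol between them add up to the barrier of 3.5 kcal/mol in electronic energy above the separated molecules at B3LYP-D3(BJ)/def2-SVP in the gas phase. Where does the step end? The products lie at a reaction energy that comes to -19.6 kcal/mol between the separate, relaxed molecules of the two sides, in free energy (low modes after Grimme, 1 atm) at ωB97M-V/def2-TZVP//B3LYP-D3(BJ)/def2-SVP in the gas phase. And the height of the pass? The calculation arrives at a barrier that comes to 29.2 kcal/mol above the separated molecules, in free energy (low modes after Grimme, 1 atm) at ωB97M-V/def2-TZVP//B3LYP-D3(BJ)/def2-SVP in the gas phase. The blind forecast of 24.0 kcal/mol for the barrier in free energy (low modes after Grimme, 1 atm) above the separated molecules at ωB97M-V/def2-TZVP//B3LYP-D3(BJ)/def2-SVP in the gas phase turned out 5.2 kcal/mol too low. This step's numbers are for its exo transition state.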